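`C=C[C:4]#[N+:5][O-:3].C[C:6](C)=[N:1]C1CC1`

Which bonds change when these two molecules meet, and how high is the barrier?

Start with the ring in which the bonds change: it holds five atoms, C4, N5, O3, C6 and N1, and the reaction as drawn shows where each one sits: `C=C[C:4]#[N+:5][O-:3].C[C:6](C)=[N:1]C1CC1>>C=C[C:4]1=[N:5][O:3][C:6](C)(C)[N:1]1C1CC1`. The step drawn here, read from left to right, is a 1,3-dipolar cycloaddition of a nitrile oxide to an imine. Partner A is `C=C[C:4]#[N+:5][O-:3]`, which bears O3, C4 and N5, and partner B is `C[C:6](C)=[N:1]C1CC1`, which bears N1 and C6.

Now read the drawing slowly. Partner A is a chain of three atoms, O3, N5 and C4, with a formal plus charge on N5, a formal minus charge on O3 and a vinyl group on C4. Partner B has a double bond between N1 and C6, with two methyl groups on C6 and a cyclopropyl ring on N1. C4 and O3 are the two ends of the chain, and N1 and C6 are the two ends of the double bond. C4 meets N1, O3 meets C6, and the ring closes. Two bonds form, C4-N1 and O3-C6. In the product, C4-N5 has dropped to a double bond and N1-C6 has dropped to a single bond.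

That leaves open questions. Do the two new bonds grow at one pace? Where on the path does the saddle point lie? Which partner gives up electrons? What does it cost to bend each partner into shape?

Take the saddle point. The charges are IAO charges and the bond orders are of Wiberg's kind, in the IAO basis, at B3LYP-D3(BJ)/def2-SVP. The optimised structure has lengths of 2.02 Å for C4-N1 and 2.62 Å for O3-C6 at the transition state. The two new bonds carry a C4-N1 bond order of 0.33 and an O3-C6 bond order of 0.11. The bonds already present in the partners stand at a C4-N5 bond order of 2.01, an N1-C6 bond order of 1.68 and an N5-O3 bond order of 1.37. How far has each new bond come? C4-N1 has covered 30% of the way to its product bond order, and O3-C6 has covered 12% of the way to its product bond order. At the transition state, O3-C6 is less advanced than C4-N1. As for its place on the path, the saddle point is early.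

Which way do the electrons go? Partner B has given up 0.17 e of charge at the transition state. Which pair of frontier orbitals lies closer? The gap from the HOMO of partner A to the LUMO of partner B at B3LYP-D3(BJ)/def2-SVP, 6.9 eV, is larger than the gap from the HOMO of partner B to the LUMO of partner A at B3LYP-D3(BJ)/def2-SVP, 5.0 eV.

Now the energies. What follows is enthalpy at ωB97M-V/def2-TZVP on geometries from B3LYP-D3(BJ)/def2-SVP in the gas phase, with each barrier counted from the complex of the two partners, wherever nothing else is named. What does the bending cost each partner? The electronic distortion energy of partner A at B3LYP-D3(BJ)/def2-SVP in the gas phase, 20.1 kcal/mol, is larger than that of partner B, 3.3 kcal/mol. Once in that shape, the two partners meet with an electronic interaction energy of -18.1 kcal/mol between the two distorted partners at the transition state at B3LYP-D3(BJ)/def2-SVP in the gas phase.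

How high is the barrier? The calculation gives a barrier of 15.6 kcal/mol in enthalpy above the complex of the two partners at ωB97M-V/def2-TZVP//B3LYP-D3(BJ)/def2-SVP in the gas phase. And where does the step end? The path closes with a reaction energy of -36.0 kcal/mol in enthalpy between the minima at the two ends of the path at ωB97M-V/def2-TZVP//B3LYP-D3(BJ)/def2-SVP in the gas phase.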